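The ring of atoms in which the bonds change has five members, and the reaction as drawn names them all: `C[N-:7][N+:5]#[C:9]C(F)(F)F.C/[CH:1]=[CH:6]\CC#N>>C[N:7]1[N:5]=[C:9](C(F)(F)F)[C@H:1](C)[C@@H:6]1CC#N`. The step drawn here, read from left to right, is a 1,3-dipolar cycloaddition of a nitrile imine to an alkene.

Take the left side atom by atom. In `C[N-:7][N+:5]#[C:9]C(F)(F)F` the chain of reacting atoms runs N7, N5, C9. N7 bears a methyl group and a formal negative charge, N5 bears a formal positive charge, and C9 carries the trifluoromethyl group and is drawn with a triple bond to N5. In `C/[CH:1]=[CH:6]\CC#N` the two reacting atoms are C1 and C6, joined by a double bond. C1 bears a methyl group; C6 bears a methylene group, and that methylene group holds the cyano group.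

On the right side the five atoms form one ring, closed by two new bonds: C9-C1 forms, and N7-C6 forms. C1-C6 drops to a single bond. C9-N5 is drawn as a double bond in the ring, and the formal charges on N7 and N5 are gone from the drawing. The methyl group on N7, the trifluoromethyl group on C9, the methyl group on C1 and the side chain on C6 all stay where they were.

These atoms can now be followed along the path, in energy and in bond order. Throughout, the level is B3LYP-D3(BJ)/def2-SVP in the gas phase, the energies are given in electronic energy and a barrier is counted from the complex of the two partners, unless something else is named. Further, by bond order is meant the Wiberg bond order in the IAO basis, by charge the IAO charge.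

How far apart stand C9 and C1, and N7 and C6, near the start of the stretch in which the bonds change, and what energy belongs there? The point at 3% of the stretch of the path in which the bonds change has an electronic energy at B3LYP-D3(BJ)/def2-SVP in the gas phase of 4.9 kcal/mol above the complex of the two partners, with 2.68 Å for C9-C1 (bond order 0.06), 2.72 Å for N7-C6 (0.05).

Where on the path does the transition state lie? The transition state is reached at 33% of the stretch of the path in which the bonds change.

How high is the climb to it? The calculation gives a barrier of 8.3 kcal/mol above the complex of the two partners, in electronic energy at B3LYP-D3(BJ)/def2-SVP in the gas phase, with a barrier of 11.3 kcal/mol above the complex of the two partners, in electronic energy at ωB97M-V/def2-TZVP//B3LYP-D3(BJ)/def2-SVP in the gas phase beside it.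

Does the transition state count as early or late? Early or late is judged here by the bond orders: on average the two forming bonds have come 23% of their way at the transition state (early under 40%, late over 60%), which makes it early; the place on the way, in per cent of the stretch, is a second measure. The path has a single stage.

The bonds to read at the transition state are C9-C1 and N7-C6, and the point at 33% of the stretch of the path in which the bonds change has an electronic energy at B3LYP-D3(BJ)/def2-SVP in the gas phase of 8.3 kcal/mol above the complex of the two partners, with 2.32 Å for C9-C1 (bond order 0.25), 2.44 Å for N7-C6 (0.20).

The point at 33% of that stretch is not the path's end: its energy stands 69.2 kcal/mol above the minimum at the product end of the path. The step as a whole has a reaction energy that comes to -60.9 kcal/mol between the minima at the two ends of the path, in electronic energy at B3LYP-D3(BJ)/def2-SVP in the gas phase.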